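`N#Cc1cccc(-c2cccc(-[c:6]3[n:5][s:8][c:9](=O)[o:7]3)c2)c1`

A: Start at C6. It sits in a five-membered ring and carries a benzene ring, and that ring bears a second benzene ring at its meta position, with a cyano group meta to the link between them. Next to C6 stand N5 and O7.

B: And the rest of the ring?

A: S8 is bonded to N5 and to C9. C9 carries the carbonyl oxygen, and O7 joins C9 back to C6.

B: What is drawn happening to that ring?

A: The step as drawn is `N#Cc1cccc(-c2cccc(-[c:6]3[n:5][s:8][c:9](=O)[o:7]3)c2)c1>>N#Cc1cccc(-c2cccc([C:6]#[N+:5][S-:8])c2)c1.O=[C:9]=[O:7]`. The step drawn here, read from left to right, is a loss of carbon dioxide from a 1,3,4-oxathiazol-2-one to a nitrile sulfide.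

B: Which bonds change?

A: C6-O7 breaks and S8-C9 breaks. C9-O7 rises to a double bond in the carbon dioxide. N5 stays bonded to both C6 and S8, and C6-N5 rises to a triple bond.

B: From the structures alone, what would one put on the barrier?

A: The forecaster reasoned that two strong bonds had to stretch at once. It reasoned that the ring had some delocalisation and that the nitrile sulfide was a high-energy species. Those features should make for a demanding climb.

B: And the energy of the step as a whole?

A: The forecaster reasoned that forming carbon dioxide was favourable, but it thought that the nitrile sulfide was unstable relative to the closed ring. It concluded that the step should be uphill in electronic energy.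

B: Then let us have the saddle point.

A: What follows is electronic energy at ωB97M-V/def2-TZVP on geometries from B3LYP-D3(BJ)/def2-SVP in the gas phase wherever nothing else is named, with each barrier counted from the reactant at its lowest located minimum. The calculation finds a barrier in electronic energy above the reactant at its lowest located minimum at ωB97M-V/def2-TZVP//B3LYP-D3(BJ)/def2-SVP in the gas phase that comes to 41.6 kcal/mol. The blind forecast of 33.0 kcal/mol for the barrier in electronic energy above the reactant at its lowest located minimum at ωB97M-V/def2-TZVP//B3LYP-D3(BJ)/def2-SVP in the gas phase was 8.6 kcal/mol too low.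

B: How much does that number depend on the level, with the geometries kept?

A: The barrier in electronic energy above the reactant at its lowest located minimum in the gas phase, always with the saddle point and the minima on both sides as optimised at B3LYP-D3(BJ)/def2-SVP, comes to 34.0 kcal/mol at B3LYP-D3(BJ)/def2-SVP, 38.4 kcal/mol at M06-2X/6-311+G(d,p), 40.5 kcal/mol at M06-2X/def2-TZVP, 40.9 kcal/mol at ωB97X-D/def2-TZVP and 41.6 kcal/mol at ωB97M-V/def2-TZVP.

B: And counted against the level of the geometries?

A: Going from B3LYP-D3(BJ)/def2-SVP to M06-2X/6-311+G(d,p)//B3LYP-D3(BJ)/def2-SVP, in electronic energy in the gas phase, raises the barrier, counted from the reactant at its lowest located minimum, by 4.4 kcal/mol. Next, going from B3LYP-D3(BJ)/def2-SVP to M06-2X/def2-TZVP//B3LYP-D3(BJ)/def2-SVP, in electronic energy in the gas phase, raises the barrier, counted from the reactant at its lowest located minimum, by 6.5 kcal/mol. Then going from B3LYP-D3(BJ)/def2-SVP to ωB97X-D/def2-TZVP//B3LYP-D3(BJ)/def2-SVP, in electronic energy in the gas phase, raises the barrier, counted from the reactant at its lowest located minimum, by 6.9 kcal/mol.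

B: Where does the step lead?

A: The path shows a reaction energy of 8.5 kcal/mol in electronic energy between the minima at the two ends of the path at B3LYP-D3(BJ)/def2-SVP in the gas phase. The same path carries a reaction energy of 17.7 kcal/mol in electronic energy between the minima at the two ends of the path at ωB97M-V/def2-TZVP//B3LYP-D3(BJ)/def2-SVP in the gas phase. The step comes with a reaction energy of 22.3 kcal/mol in electronic energy between the separate, relaxed molecules of the two sides at ωB97M-V/def2-TZVP//B3LYP-D3(BJ)/def2-SVP in the gas phase. The blind forecast of 10.0 kcal/mol for the reaction energy in electronic energy between the separate, relaxed molecules of the two sides at ωB97M-V/def2-TZVP//B3LYP-D3(BJ)/def2-SVP in the gas phase was 12.3 kcal/mol too low.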